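How can one saddle point carry several barriers, and which number is "the barrier"?

Start with the bonds that have to be made in `[CH:9]#[N+:4][CH2-:1].C[C:2]#[C:7]c1cccnc1>>C[C:2]1=[C:7](c2cccnc2)[CH2:1][N:4]=[CH:9]1`: C9-C2 and C1-C7. C9 is the carbon with one hydrogen on N4, and C1 is the methylene end on the same nitrogen. C2 and C7 are the two alkyne carbons, with the methyl group on C2 and the pyridine ring on C7. C2-C7 is drawn as a triple bond in `CC#Cc1cccnc1` and as a double bond in `CC1=C(c2cccnc2)CN=C1`, and N4-C9 likewise goes from a triple to a double bond. The product holds a new ring of five atoms.

As drawn, from left to right, this step is a 1,3-dipolar cycloaddition of a nitrile ylide to an alkyne.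

So what do we want to know? How high does the saddle point stand above the separated molecules? How does that figure move with the kind of energy, and how does it move with the level and the medium?

Let us fix the convention first: the level is ωB97M-V/def2-TZVP//B3LYP-D3(BJ)/def2-SVP in the gas phase and the energies are given in electronic energy, unless something else is named; a barrier is counted from the separated molecules. On those terms, the climb to the saddle point is a barrier in electronic energy above the separated molecules at ωB97M-V/def2-TZVP//B3LYP-D3(BJ)/def2-SVP in the gas phase that comes to 10.5 kcal/mol.

Now keep the structures and walk from one kind of energy to the next. Zero-point energy comes in at the start of the walk, with a barrier in electronic energy with zero-point energy above the separated molecules at ωB97M-V/def2-TZVP//B3LYP-D3(BJ)/def2-SVP in the gas phase that comes to 11.6 kcal/mol. Enthalpy is next, at a barrier in enthalpy above the separated molecules at ωB97M-V/def2-TZVP//B3LYP-D3(BJ)/def2-SVP in the gas phase that comes to 11.1 kcal/mol. Free energy then brings a barrier in free energy (harmonic, 1 atm) above the separated molecules at ωB97M-V/def2-TZVP//B3LYP-D3(BJ)/def2-SVP in the gas phase that comes to 23.8 kcal/mol. Treating the low modes in Grimme's way gives a barrier in free energy (low modes after Grimme, 1 atm) above the separated molecules at ωB97M-V/def2-TZVP//B3LYP-D3(BJ)/def2-SVP in the gas phase that comes to 23.9 kcal/mol.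

The standard state of a dissolved species is the reference concentration at which its free energy is counted. On that reference, the harmonic treatment gives a barrier in free energy (harmonic, 1 M) above the separated molecules at ωB97M-V/def2-TZVP//B3LYP-D3(BJ)/def2-SVP in the gas phase that comes to 21.9 kcal/mol. The low-mode treatment on the same reference brings a barrier in free energy (low modes after Grimme, 1 M) above the separated molecules at ωB97M-V/def2-TZVP//B3LYP-D3(BJ)/def2-SVP in the gas phase that comes to 22.0 kcal/mol. Seen from the level of the geometry, going from electronic energy to free energy (low modes after Grimme, 1 M) at B3LYP-D3(BJ)/def2-SVP in the gas phase raises the barrier, counted from the separated molecules, by 11.5 kcal/mol.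

Next, hold the geometries fixed and change only the method of the energy. On the geometries optimised at B3LYP-D3(BJ)/def2-SVP, the saddle point's and those of the minima on both sides, the barrier in electronic energy above the separated molecules in the gas phase comes to 7.7 kcal/mol at B3LYP-D3(BJ)/def2-SVP, 12.8 kcal/mol at B3LYP/6-31G(d), 8.4 kcal/mol at M06-2X/6-31G(d), 6.6 kcal/mol at PBE0-D3(BJ)/def2-SVP and 10.5 kcal/mol at ωB97M-V/def2-TZVP. Set against the geometry's own level, one by one, the picture runs like this. In electronic energy in the gas phase, the change from B3LYP-D3(BJ)/def2-SVP to B3LYP/6-31G(d)//B3LYP-D3(BJ)/def2-SVP raises the barrier, counted from the separated molecules, by 5.1 kcal/mol. In electronic energy in the gas phase, the change from B3LYP-D3(BJ)/def2-SVP to M06-2X/6-31G(d)//B3LYP-D3(BJ)/def2-SVP moves the barrier, counted from the separated molecules, by 0.7 kcal/mol, which counts as about the same, and in electronic energy in the gas phase, the change from B3LYP-D3(BJ)/def2-SVP to PBE0-D3(BJ)/def2-SVP//B3LYP-D3(BJ)/def2-SVP lowers the barrier, counted from the separated molecules, by 1.1 kcal/mol.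

The continuum media come last. Going from the gas phase to a conductor-like polarizable continuum model of acetonitrile at B3LYP-D3(BJ)/def2-SVP, in electronic energy, raises the barrier, counted from the separated molecules, by 1.9 kcal/mol, and going from the gas phase to the SMD (solvation model based on density) continuum model of acetonitrile at B3LYP-D3(BJ)/def2-SVP, in electronic energy, raises the barrier, counted from the separated molecules, by 2.0 kcal/mol. Going from the gas phase to a conductor-like polarizable continuum model of toluene at B3LYP-D3(BJ)/def2-SVP, in electronic energy, raises the barrier, counted from the separated molecules, by 1.1 kcal/mol, and going from the gas phase to the SMD (solvation model based on density) continuum model of toluene at B3LYP-D3(BJ)/def2-SVP, in electronic energy, raises the barrier, counted from the separated molecules, by 1.3 kcal/mol.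

Where does the step lead? It ends at a reaction energy in electronic energy between the minima at the two ends of the path at ωB97M-V/def2-TZVP//B3LYP-D3(BJ)/def2-SVP in the gas phase that comes to -89.4 kcal/mol. It also shows a reaction energy in electronic energy between the minima at the two ends of the path at B3LYP-D3(BJ)/def2-SVP in the gas phase that comes to -84.8 kcal/mol.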